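Notes to self, for later. The forecaster had the structures and the bonds that change in front of it, and none of the calculated numbers: no energy, no length, no bond order. The step as drawn: `c1cc(OCCc2ccc3CCCNc3n2)ccc1[C@@H]1C([C@H]1C[C@@]([NH+:5]1CCCC1)([O-:8])OCC(F)(F)F)(Br)Br.[c:4]1(=[O:3])cccc[nH:9]1>>BrC1([C@H]([C@@H]1C[C@@]([OH:8])(OCC(F)(F)F)[N:5]1CCCC1)c1ccc(OCCc2ccc3CCCNc3n2)cc1)Br.c1ccc[c:4]([OH:3])[n:9]1`. The step is a proton relay via 2-pyridone which converts a zwitterionic tetrahedral adduct into the neutral one.

Reading the drawing first. In the substrate, N5 sits in a five-membered ring and carries H5 and a formal positive charge. O8 carries the formal negative charge, on the carbon that also bears N5. In the pyridone, H9 sits on N9, and O3 is double-bonded to C4. Across the arrow, O8-H9 and H5-O3 form, while N5-H5 and N9-H9 break. In the product O3 is single-bonded to C4 and carries the former H5.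

The forecaster reasoned that the charge-separated adduct would be poorly stabilised. It argued that neutralising the charges should release far more energy than the pyridone would spend on becoming its hydroxy tautomer. The forecaster concluded that the barrier should stay above zero, since the pyridone would give up its amide-like stabilisation. The forecaster reasoned that the alkoxide oxygen O8 would pull H9 over first. That should leave growing anionic character on O3, which should then draw H5 off N5. It expected H5 to belong mainly to N5 at the transition state, with N5-H5 moderately stretched. The forecaster also expected H5-O3 to be long, though well inside a normal contact distance.

Now the calculation. Both energies and geometries come from OrbMol v2 (a neural network potential). Gas-phase electronic energy is meant, counted from the starting minimum, where nothing else is named; at the start of the path the molecules lie together as one complex.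

The step has a barrier that comes to 4.1 kcal/mol. The blind guess of 3.0 kcal/mol for the barrier lies 1.1 kcal/mol under the calculated value. Its thermochemistry comes as a -1.0 kcal/mol reaction energy between the minima at either end, where the products remain together as one complex. At this level, and from complex to complex, the step releases less energy than the forecaster expected. A single starting conformer underlies the barrier.

The proton H9 comes next. In the reactant the computation returns N9-H9 measuring 1.06 Å at the path's start, and at the saddle point it has N9-H9 of length 1.36 Å in the transition state. On the O8 side, the product has an O8-H9 separation of 0.99 Å at the path's product end, and the transition state has O8-H9 of length 1.15 Å in the transition state. Wiberg bond orders stem from GFN2-xTB. For the H9 transfer, the saddle point has a bond order of 0.36 for N9-H9 at the saddle point and a bond order of 0.51 for O8-H9, along with a bond order of 1.38 for O3-C4. For the proton H5, the same picture has a bond order of 0.67 for N5-H5 and a bond order of 0.22 for H5-O3.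

Then the lengths around H5. The optimised reactant has N5-H5 of length 1.05 Å in the path's first minimum, and the saddle point has N5-H5 measuring 1.11 Å at the saddle point. The forecast of 1.17 Å for N5-H5 is 0.06 Å longer than the calculated value. On the O3 side, the product has H5-O3 measuring 1.01 Å at the end of the path, and the transition state has H5-O3 measuring 1.45 Å in the transition structure. The guess of 1.40 Å for H5-O3 is 0.05 Å shorter than the calculated value. The potential was fitted to ωB97M-V/def2-TZVPD. The energy of the saddle point was lowered by three tenths of a kcal/mol, to match DFT on steps of this kind.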